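Notes to self on the fragmentation of `CCC(=O)C(O)(O)OC`. What the forecaster could see: the drawn structures, the list of bonds that change, the method and the medium. What it could not see: any energy, any length, any bond order from the calculation.

The labelled reaction is `CC[C:6](=O)[C:4]([OH:2])([OH:9])[O:1]C>>[H]/[O+:2]=[C-:4]\[OH:9].CC[C:6](=O)[O:1]C`. Reading it as drawn: C4 carries two hydroxyl groups (O2 and O9), the methoxy oxygen O1 and the ketone carbon C6. In the products O1 sits on C6, giving the methyl ester `CC[C:6](=O)[O:1]C`, and C4 departs with its two hydroxyl oxygens as `[H]/[O+:2]=[C-:4]\[OH:9]`. So C6-O1 forms, C4-C6 breaks and C4-O1 breaks. Three of the labelled atoms, C4, C6 and O1, make up a ring at the transition state, and the oxygens O2 and O9 stand outside that ring.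

Now the forecast. The forecaster pictured a shift of the methoxy oxygen from one carbon to its neighbour, with all three centres arranged as a triangle. It reasoned that the two hydroxyl groups on the leaving carbon would donate lone-pair density into the departing fragment, and that this would ease the cutting of the carbon-carbon bond. Against that, the forecaster argued that two bonds would have to be cut within one tight three-centre arrangement, and that the bridging oxygen would overlap poorly with both carbons. The forecaster concluded that the donor help would only partly offset this cost, and it guessed its barrier on that footing. For the geometry, the forecaster expected the carbon-carbon bond to be stretched but still present, and it expected the new carbon-oxygen bond to be still long. The forecaster judged that bond making and bond breaking would be comparably advanced, so it expected a central transition state.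

On to the computed geometry, starting with the new bond. The optimised saddle point has C6-O1 at 1.50 Å at the transition state, on its way to C6-O1 at 1.35 Å at the product end of the path. The blind forecast of 1.90 Å for C6-O1 at the transition state is 0.40 Å longer than the calculated value. Next the carbon-carbon bond: the reactant minimum starts with C4-C6 at 1.55 Å at the reactant end of the path, and the saddle point shows C4-C6 at 1.78 Å at the transition state. For this length, the forecast of 2.02 Å for C4-C6 is 0.24 Å longer than the calculated value. The third side of the triangle goes from C4-O1 at 1.42 Å at the reactant end of the path to C4-O1 at 2.24 Å at the transition state.

How far has each bond come? A convention to remember: by bond order is meant the Wiberg bond order in the IAO basis, by charge the IAO charge, at B3LYP-D3(BJ)/def2-SVP. In these terms C6-O1 has covered 69% of the way to its product bond order at the transition state, while C4-C6 has covered 34% of the way to its product bond order. For the old bond to the methoxy oxygen, C4-O1 has covered 83% of the way to its product bond order. Comparing the two bonds that C4 gives up, the bond order of C4-O1 at the transition state, 0.16, is smaller than that of C4-C6, 0.58. The two outside bonds take part as well: the calculation finds a bond order of 1.33 for C4-O2 at the transition state and a bond order of 1.26 for C4-O9. As for the sequence, along the path C4-O1 changes before C6-O1, and along the path C4-C6 lags behind C6-O1. The path runs in one stage. Over the whole triangle, on average the three forming and breaking bonds stand at 62% of their change in bond order at the transition state. On where the saddle point lies along the path, the blind forecast that the transition state would be central does not hold: this is a late transition state.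

Last, the energies. Convention for these notes: energies are given in electronic energy at ωB97M-V/def2-TZVP//B3LYP-D3(BJ)/def2-SVP in the gas phase, unless something else is named, and a barrier is counted from the minimum at the reactant end of the path. From one end of the path to the other the step comes with a reaction energy of 23.1 kcal/mol in electronic energy between the minima at the two ends of the path at ωB97M-V/def2-TZVP//B3LYP-D3(BJ)/def2-SVP in the gas phase. For the climb I have three methods on the same geometries. The geometry method itself yields a barrier of 43.9 kcal/mol in electronic energy above the minimum at the reactant end of the path at B3LYP-D3(BJ)/def2-SVP in the gas phase. A second functional returns a barrier of 46.3 kcal/mol in electronic energy above the minimum at the reactant end of the path at M06-2X/def2-TZVP//B3LYP-D3(BJ)/def2-SVP in the gas phase. The reference value for these notes is a barrier of 44.9 kcal/mol in electronic energy above the minimum at the reactant end of the path at ωB97M-V/def2-TZVP//B3LYP-D3(BJ)/def2-SVP in the gas phase. The blind forecast of 40.0 kcal/mol for the barrier in electronic energy above the minimum at the reactant end of the path at ωB97M-V/def2-TZVP//B3LYP-D3(BJ)/def2-SVP in the gas phase lies 4.9 kcal/mol under the calculated value.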